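`C[N:8]=[N+:2]=[N-:1].CN(C)C(=O)[C:4](C)=[CH2:5]`

Bonds to make: N8-C4 and N1-C5. That is all the drawing asks for in new connections, and nothing gets cut. Also on the list: C4-C5 drops to a single bond, and N8-N2 drops to a single bond. The whole thing as drawn, labels on the reacting atoms: `C[N:8]=[N+:2]=[N-:1].CN(C)C(=O)[C:4](C)=[CH2:5]>>CN(C)C(=O)[C@:4]1(C)[N:8](C)[N:2]=[N:1][CH2:5]1`.

As drawn, from left to right, this step is a 1,3-dipolar cycloaddition of an azide to an alkene.

Reading the left side. In the azide the chain runs from a methyl group to N8, then N2, then N1; N2 carries the formal plus charge and N1 the formal minus. In the alkene, C5 is the methylene end of the double bond. C4 is the other end, and it holds a methyl group and the carbonyl carbon of the dimethylamide group. So N8, the azide nitrogen with the methyl group on it, has to reach the substituted carbon, and N1, the bare terminal nitrogen, has to reach the methylene end.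

Reading the right side: the product holds one five-membered ring. Going round it: C4, N8, N2, N1, C5, and back to C4. C4 is now a stereocentre with four different neighbours: N8, C5, the methyl group and the amide carbonyl carbon. The formal charges are gone, and N8 still carries its methyl group.

Ground rules for the numbers. Unless something else is named, an energy here is an electronic energy at B3LYP-D3(BJ)/def2-SVP in the gas phase and a barrier is counted from the complex of the two partners. Bond orders are Wiberg bond orders in the IAO basis.

Watch N8-C4 and N1-C5 along the path: 24% of the way along the stretch of the path in which the bonds change, the electronic energy at B3LYP-D3(BJ)/def2-SVP in the gas phase lies 20.1 kcal/mol above the complex of the two partners; N8-C4 measures 2.37 Å (bond order 0.13), N1-C5 measures 2.31 Å (0.17).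

Where does the transition state lie? The transition state comes at 47% of the stretch of the path in which the bonds change. The carbonyl group on C4 is s-trans there, with its oxygen on the side of its bond to C4 away from the double bond C4-C5.

How high is that saddle point? The calculation gives a 24.4 kcal/mol barrier at B3LYP-D3(BJ)/def2-SVP in the gas phase, in electronic energy, above the complex of the two partners. Right beside it stands a 28.1 kcal/mol barrier at ωB97M-V/def2-TZVP//B3LYP-D3(BJ)/def2-SVP in the gas phase, in electronic energy, above the complex of the two partners.

Is the transition state early or late, going by the bond orders? Early or late is judged here by the bond orders: on average the two forming bonds have come 38% of their way at the transition state (early under 40%, late over 60%), which makes it early; the place on the way, in per cent of the stretch, is a second measure. The path runs in one stage.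

Once more N8-C4 and N1-C5: 96% of the way along the stretch of the path in which the bonds change, the electronic energy at B3LYP-D3(BJ)/def2-SVP in the gas phase lies 1.7 kcal/mol below the complex of the two partners; N8-C4 measures 1.66 Å (bond order 0.84), N1-C5 measures 1.51 Å (0.97). The path goes on beyond the point at 96% of that stretch: the energy there is still 14.3 kcal/mol above the minimum at the product end of the path. The calculation finds a reaction energy of -16.0 kcal/mol at B3LYP-D3(BJ)/def2-SVP in the gas phase, in electronic energy, between the minima at the two ends of the path.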